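`O=c1o[cH:9][c:3](C(F)(F)F)[cH:4][cH:7]1.c1csc([C:6]#[CH:5])c1`

Let us start with what sits on and next to the reacting atoms. In the six-membered ring, C3 bears the trifluoromethyl group and stands next to C9. C9 carries a hydrogen and is bonded to the ring oxygen. At the other end of the ring, C7 carries a hydrogen and is bonded to the carbonyl carbon, with C4 between it and C3. On the alkyne, C6 bears the thienyl group and C5 bears a hydrogen. Let us put the whole step on the board: `O=c1o[cH:9][c:3](C(F)(F)F)[cH:4][cH:7]1.c1csc([C:6]#[CH:5])c1>>O=C1O[C@@H:9]2[C:3](C(F)(F)F)=[CH:4][C@H:7]1[CH:5]=[C:6]2c1cccs1`

The step drawn here, read from left to right, is a Diels-Alder reaction of a 2-pyrone with an alkyne.

Two new bonds are drawn, C7-C5 and C9-C6. What might we make of this from the drawing alone? The forecaster reasoned that the trifluoromethyl group would pull electron density out of the ring, and that the thienyl group would push density through C6 into C5. From the structures the forecaster then expected C5 to act as the nucleophilic alkyne carbon, and mistook C7 for the most electrophilic diene terminus, which in this 2-pyrone is C9. On that mistaken premise, C7-C5 should change before C9-C6. The path should still run in one stage, through a single transition state. That transition state should be central. The forecaster reasoned that the alkyne would be a poor partner, since the ring would have to give up much of its stabilisation and the alkyne would bring only the thienyl conjugation. The barrier was thought to reflect this.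

Now we walk along the path, and we fix our terms for the walk. Unless something else is named, an energy here is an electronic energy at B3LYP-D3(BJ)/def2-SVP in the gas phase, and a barrier is counted from the complex of the two partners. By bond order is meant the Wiberg bond order in the IAO basis, by charge the IAO charge.

Our eyes go to C7 and C5, and to C9 and C6. 2% into the stretch of the path in which the bonds change, the electronic energy at B3LYP-D3(BJ)/def2-SVP in the gas phase stands at 16.4 kcal/mol above the complex of the two partners; C7-C5 is 2.58 Å long (bond order 0.06), C9-C6 is 2.68 Å long (0.05).

Where does the transition state lie? The transition state lies at 41% of the stretch of the path in which the bonds change. The blind forecast that the transition state would be central does not hold: judged by how far the bond changes have come at the transition state, 34% on average (under 40% early, over 60% late), the transition state is early; the per cent of the stretch says where it lies on the way, which is another measure.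

Now the height of the climb. With the single-point energies, the calculation gives a barrier in electronic energy above the complex of the two partners at ωB97M-V/def2-TZVP//B3LYP-D3(BJ)/def2-SVP in the gas phase that comes to 29.6 kcal/mol. Beside it stands a barrier in electronic energy above the complex of the two partners at B3LYP-D3(BJ)/def2-SVP in the gas phase that comes to 27.4 kcal/mol. The blind forecast of 25.0 kcal/mol for the barrier in electronic energy above the complex of the two partners at B3LYP-D3(BJ)/def2-SVP in the gas phase came out 2.4 kcal/mol too low.

Do the two new bonds change together or one after the other? C7-C5 reaches half of its change at 50% of the stretch of the path in which the bonds change, and C9-C6 reaches half of its change at 55% of that stretch. The blind forecast that C7-C5 would change before C9-C6 along the path stays open: the calculation does not settle it.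

As for the shape of the whole path, the forecast that the path would run in one stage holds: the path runs in one stage.

We return to C7-C5 and C9-C6 once more. 97% into the stretch of the path in which the bonds change, the electronic energy at B3LYP-D3(BJ)/def2-SVP in the gas phase stands at 14.1 kcal/mol below the complex of the two partners; C7-C5 is 1.63 Å long (bond order 0.93), C9-C6 is 1.65 Å long (0.90).

At 97% of that stretch the path is not yet at its end: the energy there lies 15.6 kcal/mol above the minimum at the product end of the path. The calculation places the two ends of the path apart by a -29.7 kcal/mol reaction energy in electronic energy between the minima at the two ends of the path at B3LYP-D3(BJ)/def2-SVP in the gas phase.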